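Read as drawn, one partner holds a ketene carbon beside an acetyl group and a pyridyl ring, and the other holds a methyl group and a hydrogen on its carbonyl carbon: `C[C:8](=[O:3])[C:6](c1ccccn1)=[C:1]=[O:4].C[CH:5]=[O:7]>>C[C:8]1=[C:6](c2ccccn2)[C:1](=[O:4])[O:7][C@H:5](C)[O:3]1`. As drawn, from left to right, this step is a [4+2] cycloaddition of an alpha-oxoketene with a carbonyl compound to a 1,3-dioxin-4-one.

The ketene partner, `C[C:8](=[O:3])[C:6](=[C:1]=[O:4])c1ccccn1`, is built around C6, which is bonded to C8, to C1 and to the pyridyl ring. That ring is joined to C6 through the ring carbon next to its nitrogen, and it carries no labelled atom. C8 bears a methyl group and is doubly bonded to O3. C1 is the central carbon of the ketene unit, bonded to C6 and O4 alone. The reacting stretch of this molecule runs O3, C8, C6, C1, with O3 and C1 at its ends. The partner `C[CH:5]=[O:7]` is acetaldehyde: C5 bears a methyl group and a hydrogen and is doubly bonded to O7.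

Two bonds form, O3-C5 and C1-O7. C8-C6 rises to a double bond, while O3-C8, C6-C1 and C5-O7 each drop to a single bond. The product, `C[C:8]1=[C:6](c2ccccn2)[C:1](=[O:4])[O:7][C@H:5](C)[O:3]1`, contains a new six-membered ring of O3, C5, O7, C1, C6 and C8. In that ring C5 now bears two oxygens, O3 and O7, along with its methyl group and hydrogen, and it is drawn with a defined configuration. C1 now bears O7 and the carbonyl oxygen O4.

Electronic energies in the gas phase, barriers from the separated molecules; both levels on geometries from B3LYP-D3(BJ)/def2-SVP. +3.4 kcal/mol: by so much this step's barrier moves from B3LYP-D3(BJ)/def2-SVP, 4.0 kcal/mol, to ωB97M-V/def2-TZVP, 7.4 kcal/mol. In its class, 44 steps computed alike, the same change comes to +4.6 kcal/mol in the median and to between +3.7 kcal/mol and +5.6 kcal/mol in eight of ten: this step lies under the lower end of that span. What to allow for on a next step of this class computed alike: 1.0 kcal/mol around the barrier at B3LYP-D3(BJ)/def2-SVP with the class's median added, as in eight of ten or more of these steps. On this step itself 4.0 kcal/mol with the median added gives 8.6 kcal/mol, 1.2 kcal/mol from the 7.4 kcal/mol at ωB97M-V/def2-TZVP: outside that allowance; taken as it is, the barrier at B3LYP-D3(BJ)/def2-SVP misses that at ωB97M-V/def2-TZVP by 3.4 kcal/mol; this step is itself among the 44 steps counted.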